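The reactant `CO[C:6]([O:5][CH2:4][C:9](COC(C)=O)=[CH2:8])=[CH2:2]` holds two terminal methylene groups joined through an oxygen bridge. C2 is a methylene end doubly bonded to C6, and C6 carries a methoxy group as well as the bridging oxygen O5. O5 is bonded to the methylene C4, which is attached to C9. C9 is doubly bonded to the methylene end C8 and also bears an acetoxymethyl group. On the way to the product `CO[C:6](=[O:5])[CH2:2][CH2:8][C:9](COC(C)=O)=[CH2:4]`, C2-C8 forms and O5-C4 breaks. C6-O5 rises to a double bond and C2-C6 drops to a single bond. C4-C9 rises to a double bond and C9-C8 drops to a single bond. The product is thus a methyl ester whose chain ends in a new terminal alkene at C4. At the transition state the reacting atoms form a ring of six atoms in a boat shape.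

The forecaster reasoned that the methoxy oxygen on C6 should make C2 more nucleophilic toward C8, and it reasoned that this donor should polarise the cyclic array and bring the barrier down compared with a plain allyl vinyl ether. The acetoxymethyl group on C9 was expected to have little electronic effect. The forecaster thought that a boat should lie above the corresponding chair, and it expected the penalty to be on the larger side with substituents on both C6 and C9. For the reaction energy, the forecaster argued that a weak carbon-oxygen single bond and the double bond of the ketene acetal would be traded for a strong carbon-carbon single bond and a conjugated ester carbonyl. The shift of the alkene was expected to be roughly neutral, so that a strongly negative reaction energy should result.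

For the energies that come next, the level is ωB97M-V/def2-TZVP//B3LYP-D3(BJ)/def2-SVP in the gas phase and the energies are given in electronic energy, unless something else is named; a barrier is counted from the reactant at its lowest located minimum. For the saddle point the calculation gives a barrier of 27.1 kcal/mol in electronic energy above the reactant at its lowest located minimum at ωB97M-V/def2-TZVP//B3LYP-D3(BJ)/def2-SVP in the gas phase. The blind forecast of 29.0 kcal/mol for the barrier in electronic energy above the reactant at its lowest located minimum at ωB97M-V/def2-TZVP//B3LYP-D3(BJ)/def2-SVP in the gas phase lies 1.9 kcal/mol over the calculated value and counts as a hit. The two sides are separated by a reaction energy of -37.7 kcal/mol in electronic energy between the separate, relaxed molecules of the two sides at ωB97M-V/def2-TZVP//B3LYP-D3(BJ)/def2-SVP in the gas phase. On this second quantity, the blind forecast of -26.0 kcal/mol for the reaction energy in electronic energy between the separate, relaxed molecules of the two sides at ωB97M-V/def2-TZVP//B3LYP-D3(BJ)/def2-SVP in the gas phase lies 11.7 kcal/mol over the calculated value.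

The same saddle point yields other numbers at other levels: the barrier in electronic energy above the reactant at its lowest located minimum in the gas phase, always with the saddle point and the minima on both sides as optimised at B3LYP-D3(BJ)/def2-SVP, comes to 21.3 kcal/mol at B3LYP-D3(BJ)/def2-SVP, 21.1 kcal/mol at B3LYP/6-31G(d), 24.0 kcal/mol at PBE0-D3(BJ)/def2-SVP, 23.0 kcal/mol at PBE0-D3(BJ)/def2-TZVP and 27.1 kcal/mol at ωB97M-V/def2-TZVP. Measured from the level of the geometry, set against B3LYP-D3(BJ)/def2-SVP, B3LYP/6-31G(d)//B3LYP-D3(BJ)/def2-SVP moves the barrier, counted from the reactant at its lowest located minimum, by 0.3 kcal/mol, which counts as about the same, both in electronic energy in the gas phase. With another functional, set against B3LYP-D3(BJ)/def2-SVP, PBE0-D3(BJ)/def2-SVP//B3LYP-D3(BJ)/def2-SVP raises the barrier, counted from the reactant at its lowest located minimum, by 2.7 kcal/mol, both in electronic energy in the gas phase. In the triple-zeta basis, set against B3LYP-D3(BJ)/def2-SVP, PBE0-D3(BJ)/def2-TZVP//B3LYP-D3(BJ)/def2-SVP raises the barrier, counted from the reactant at its lowest located minimum, by 1.7 kcal/mol, both in electronic energy in the gas phase. The medium is varied next: going from the gas phase to a conductor-like polarizable continuum model of toluene at B3LYP-D3(BJ)/def2-SVP, in electronic energy, moves the barrier, counted from the reactant at its lowest located minimum, by 0.2 kcal/mol, which counts as about the same. Likewise, going from the gas phase to the SMD (solvation model based on density) continuum model of toluene at B3LYP-D3(BJ)/def2-SVP, in electronic energy, moves the barrier, counted from the reactant at its lowest located minimum, by 0.2 kcal/mol, which counts as about the same. For acetonitrile, going from the gas phase to a conductor-like polarizable continuum model of acetonitrile at B3LYP-D3(BJ)/def2-SVP, in electronic energy, moves the barrier, counted from the reactant at its lowest located minimum, by 0.4 kcal/mol, which counts as about the same, and going from the gas phase to the SMD (solvation model based on density) continuum model of acetonitrile at B3LYP-D3(BJ)/def2-SVP, in electronic energy, moves the barrier, counted from the reactant at its lowest located minimum, by 0.3 kcal/mol, which counts as about the same.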